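Begin with what you can read off the drawing. In `O=C1CC[N+:3](=[CH2:4])[N-:6]1` a methylene end, C4, sits on the positively charged N3, and the negatively charged N6 stands right next to the ring carbonyl. In `COC[C:2]#[CH:5]` the methoxymethyl group sits on C2 of the triple bond, while C5 carries a hydrogen.

What can these two molecules do? C4 and N6 must each take one alkyne carbon, and you can pair them in two ways. The substituted carbon at carbon path is drawn as `O=C1CC[N+:3](=[CH2:4])[N-:6]1.COC[C:2]#[CH:5]>>COC[C:2]1=[CH:5][N:6]2C(=O)CC[N:3]2[CH2:4]1`: C4-C2 forms and N6-C5 forms. The substituted carbon at nitrogen path is drawn as `O=C1CC[N+:3](=[CH2:4])[N-:6]1.COC[C:2]#[CH:5]>>COC[C:2]1=[CH:5][CH2:4][N:3]2CCC(=O)[N:6]21`: C4-C5 forms and N6-C2 forms. On both paths C4-N3 drops to a single bond, and C2-C5 drops from a triple to a double bond. The products are `COCC1=CN2C(=O)CCN2C1` and `COCC1=CCN2CCC(=O)N12`, each drawn with two five-membered rings that share a nitrogen-nitrogen bond.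

What should you expect from the structures alone? The forecaster reasoned that C4 would be the electrophilic end of the dipole and that the carbonyl group would deactivate N6. It reasoned that an electrophile should attack C5 because positive character would then develop on C2, where the methoxymethyl group could stabilise it. The forecaster expected that C4-C5 would be the primary interaction, with C2 delivered to N6. It argued that this pairing would keep the methoxymethyl group away from C4. The forecaster argued that the other pairing would mismatch polarity and coefficients. The forecaster expected that the substituted carbon at nitrogen path would have the lower barrier.

The setting, unless another is named: electronic energy, ωB97M-V/def2-TZVP//B3LYP-D3(BJ)/def2-SVP, the gas phase, with a barrier measured from the separated molecules. On the two barriers, the blind forecast that the substituted carbon at nitrogen path would have the lower barrier does not hold: the barrier in electronic energy above the separated molecules at ωB97M-V/def2-TZVP//B3LYP-D3(BJ)/def2-SVP in the gas phase on the substituted carbon at carbon path, 8.4 kcal/mol, and that on the substituted carbon at nitrogen path, 7.5 kcal/mol, are about the same.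

How far apart are they, then? The barrier in electronic energy above the separated molecules at ωB97M-V/def2-TZVP//B3LYP-D3(BJ)/def2-SVP in the gas phase of the substituted carbon at nitrogen path and that of the substituted carbon at carbon path lie 0.9 kcal/mol apart, which counts as about the same. In the calculation, the substituted carbon at nitrogen path and the substituted carbon at carbon path lie too close to name a winner.

Now go to the saddle points and look at the forming bonds. The optimised structures have 2.20 Å for C4-C2 and 2.23 Å for N6-C5 at the transition state of the substituted carbon at carbon path, and for the rival path 2.14 Å for C4-C5 and 2.37 Å for N6-C2 at the transition state of the substituted carbon at nitrogen path.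

How far have those bonds come? You need a measure for that. Bond orders are Wiberg bond orders in the IAO basis, at B3LYP-D3(BJ)/def2-SVP. On that measure, the mean share of their change in bond order that the two forming bonds have made at the transition state of the substituted carbon at carbon path, 29%, and that at the transition state of the substituted carbon at nitrogen path, 28%, are about the same. Where does this put the saddle points along the paths? The transition state is early in both paths.

And how evenly do the two forming bonds share their change? The synchronicity at the transition state of the substituted carbon at carbon path, 0.88, is larger than that at the transition state of the substituted carbon at nitrogen path, 0.74.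

What about the two ends of the reaction, the separated molecules and the products? The reaction energy in electronic energy between the separate, relaxed molecules of the two sides at ωB97M-V/def2-TZVP//B3LYP-D3(BJ)/def2-SVP in the gas phase on the substituted carbon at carbon path, -60.6 kcal/mol, and that on the substituted carbon at nitrogen path, -60.5 kcal/mol, are about the same.

Finally, turn to the method that supplied the geometries, where the barrier in electronic energy above the separated molecules at B3LYP-D3(BJ)/def2-SVP in the gas phase on the substituted carbon at carbon path, 3.7 kcal/mol, and that on the substituted carbon at nitrogen path, 2.7 kcal/mol, are about the same.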